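The vinyl member is `C=C[N:6]=[N+:3]=[N-:4].Clc1ccc([C:9]#[CH:2])cc1>>C=C[n:6]1[n:3][n:4][c:9](-c2ccc(Cl)cc2)[cH:2]1`, and the methyl member is `C[N:6]=[N+:3]=[N-:4].Clc1ccc([C:9]#[CH:2])cc1>>C[n:6]1[n:3][n:4][c:9](-c2ccc(Cl)cc2)[cH:2]1`. Taken from left to right as drawn, each of the two reactions is a 1,3-dipolar cycloaddition of an azide to an alkyne.

A single group separates the two members: N6 carries a vinyl group in the vinyl member and a methyl group in the methyl member. On the left-hand side of each reaction stand two molecules. One is the azide, a chain of the three nitrogens N6, N3 and N4, with N3 drawn with a positive and N4 with a negative formal charge. The other is the alkyne, whose triple bond C2-C9 carries a hydrogen on C2 and a chlorophenyl group on C9. On the right-hand side stands one molecule, a triazole, whose ring of five atoms runs N6, N3, N4, C9, C2 and closes back on N6. That ring holds two bonds absent from the left-hand side, N6-C2 and N4-C9. The triple bond between C2 and C9 is gone, and the two formal charges with it; no two atoms bonded on the left-hand side are parted on the right. On each side the changed group is attached directly to N6, an atom whose bonds change: in the azide N6 is the chain end, and in the triazole it is the ring nitrogen bonded to C2.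

Neither the kind of energy nor the medium changes: each number is an electronic reaction energy in the gas phase; both reaction energies are defined alike: the difference between the separate, relaxed molecules of the two sides, with the left-hand side subtracted; reactants and products keep the structures optimised at B3LYP-D3(BJ)/def2-SVP, at whichever level their energy is computed; lower means more negative or less positive, and a lower member is named only where the two differ by more than 1.0 kcal/mol. At B3LYP/def2-SVP the reaction energy of the vinyl member is -67.5 kcal/mol and that of the methyl member -70.8 kcal/mol: the methyl member is lower in reaction energy by 3.3 kcal/mol. For the reaction energy at B3LYP-D3(BJ)/def2-SVP the calculation returns -73.0 kcal/mol for the vinyl member and -76.1 kcal/mol for the methyl member: a difference of 3.1 kcal/mol, and the methyl member lies lower. The methyl member's reaction energy less the vinyl member's equals the energy of an exchange on paper, in which the methyl member's reaction runs forwards and the vinyl member's backwards. Between B3LYP/def2-SVP and B3LYP-D3(BJ)/def2-SVP the shifts in reaction energy are -5.5 kcal/mol for the vinyl member, -5.3 kcal/mol for the methyl member; with its sign, the difference is -3.3 kcal/mol before and -3.1 kcal/mol after the change, 0.2 kcal/mol apart. From 504 reactions of this class 697 pairs were formed and counted: 0.5 kcal/mol is the median size of a difference's change, 6.4 kcal/mol that of a reaction energy's shift; in eight pairs out of ten the change is 1.0 kcal/mol or less; for the 446 pairs that can be ranked at B3LYP/def2-SVP, the ranking at B3LYP-D3(BJ)/def2-SVP is the same in 388, reversed in 4 and too close to call in 54; the pairs counted for the class include this pair. For one more pair from the class, no correction is applied: the difference at B3LYP/def2-SVP is taken over at B3LYP-D3(BJ)/def2-SVP, and eight times out of ten that misses by 1.0 kcal/mol or less; of the 446 ranked pairs the ranking survives in 388; for a single reaction energy the median shift is 6.4 kcal/mol: at least twice a difference's 0.5 kcal/mol; what is measured is the change of level, not the error of either level. Held against that rule, this pair's difference changes by 0.2 kcal/mol, within the rule's 1.0 kcal/mol; at B3LYP/def2-SVP as at B3LYP-D3(BJ)/def2-SVP, the lower reaction energy belongs to the methyl member.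

How often such an estimate holds was counted on some computed cases of the class; for further cases it may hold less often.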